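Bonds to make and break in `COC(=O)[C:1]1=[CH:8][C@@H:3]2[C@@H](CC#N)C[C@H:9]1[O:5][C:2]2=O>>COC(=O)[C:1]1=[CH:9]C[C@H](CC#N)[CH:3]=[CH:8]1.O=[C:2]=[O:5]`: C3-C2 and C9-O5 break, and no two atoms that start apart end up bonded. The reactant is built on a six-membered carbon ring. Going round it: C1, C8, C3, a ring carbon carrying the cyanomethyl group, a ring methylene, C9, and back to C1, with the one ring double bond between C1 and C8. The methyl ester group sits on C1, the carbon between C8 and C9. A two-atom link spans the ring from C3 to C9: C2, a carbonyl carbon, sits on C3, and O5, bonded to C2, sits on C9. Note for later: the cyanomethyl carbon is a direct neighbour of C3, while C9 has the ring methylene beside it. In the step itself, C2 leaves with both its oxygens as carbon dioxide, and O5-C2 rises to a double bond. In the ring, C8-C1 drops to a single bond, while C3-C8 and C1-C9 each rise to a double bond. What is new in the ring product: two double bonds linked through the single bond C8-C1, with C3 and C9 as their outer ends, one hydrogen on each.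

This reaction's class has a card (the numbers of one class's reactions, counted together), which rests on 57 reactions of our own computing; each is, as drawn, a retro-Diels-Alder loss of carbon dioxide from the bicyclic adduct of a 2-pyrone and an alkene; these reactions all start from the adduct of 2-pyrone, methyl 2-pyrone-3-carboxylate or methyl 2-pyrone-5-carboxylate, and a monosubstituted alkene. The setting: electronic energy, ωB97M-V/def2-TZVP//B3LYP-D3(BJ)/def2-SVP, the gas phase; a barrier is measured from the minimum at the reactant end of the path. With 38.5 kcal/mol as their median, eight of ten of the card's barriers fall between 35.9 kcal/mol and 39.8 kcal/mol. With each member left out in turn, the median of the others misses its barrier by 1.1 kcal/mol on the mean and comes within two kcal/mol for 81% of them. This reaction's own estimate, made without it, is 38.5 kcal/mol. Calculated, this reaction's barrier is 37.4 kcal/mol. Held against the range that eight in ten of the card's barriers fill, this barrier lies inside it. The estimate missed by 1.1 kcal/mol, too high; that is about as large as the card's mean error of 1.1 kcal/mol. At the saddle point, for C3-C2 the card's middle eight tenths run from 1.79 Å to 1.84 Å, the card's estimate is 1.83 Å, the calculated length 1.82 Å; for C9-O5 the card's middle eight tenths run from 2.12 Å to 2.19 Å, the card's estimate is 2.14 Å, the calculated length 2.16 Å.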